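Groups at the reacting atoms, straight off the drawing: `C/[N+:8]([CH2-:6])=[CH:3]/C#N.CO/[CH:1]=[CH:2]/C>>CO[C@@H:1]1[CH2:6][N:8](C)[C@H:3](C#N)[C@H:2]1C`. On the left stands the azomethine ylide `[CH2-:6]/[N+:8](C)=[CH:3]\C#N`, with its reacting atoms C3 and C6 both bonded to N8. C3 carries one hydrogen and the cyano group, and it has a double bond to N8. N8 also carries a methyl group and has the formal plus charge. C6 is a methylene end with the formal minus charge, joined to N8 by a single bond as drawn. The alkene is `C/[CH:2]=[CH:1]/OC`. C1 bears the methoxy group and one hydrogen, C2 bears the methyl group and one hydrogen, and the double bond C2-C1 joins them.

The step drawn here, read from left to right, is a 1,3-dipolar cycloaddition of an azomethine ylide to an alkene.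

Now the bonds. Two bonds form, C3-C2 and C6-C1, in the same step. C3-C2 joins the carbon with the cyano group to the carbon with the methyl group. C6-C1 joins the methylene end to the carbon with the methoxy group. C2-C1 drops to a single bond. The cyano group, the methoxy group and both methyl groups stay on their atoms from left to right, and each carbon keeps its hydrogens: one each on C1, C2 and C3, two on C6.

The product is a five-membered ring of one nitrogen and four carbons. Going round it from the nitrogen: N8 with its methyl group, then C3 with the cyano group, then C2 with the methyl group, then C1 with the methoxy group, then C6 as a plain methylene, back to N8. The product carries no formal charge, and N8 has three single bonds, to its methyl group, to C3 and to C6. The drawing of the product fixes the configuration at C1, C2 and C3. The saddle point between the two sides has the endo shape. Endo and exo go by the alkene's methyl group here, and not by its ether group.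

Counted from the complex of the two partners, the energies are electronic, at B3LYP-D3(BJ)/def2-SVP in the gas phase; how far a bond has come is measured by the share made of its change in Wiberg bond order from end to end of the path. 13.0 kcal/mol is the barrier, -37.3 kcal/mol the reaction energy. The saddle point has C3-C2 at 2.41 Å (bond order 0.29) and C6-C1 at 2.20 Å (bond order 0.38). At the saddle point the two forming bonds have come 34% of their way on the mean; its class, 258 steps computed alike, has a median of 27%, with eight of ten from 20% to 30%: this step lies over the upper end of that span. Cut in two at their median reaction energy, -43.0 kcal/mol, these steps stand so: the more downhill half has its saddle points at a median of 26%, the other half at 27%: within a point of each other: in this class the two halves do not part; this step is of the less downhill half. Three classes, computed alike and ordered by their median reaction energies, each with that median and, behind it, the median of how far the bonds have come at its saddle points: this step's own class, 258 steps: -43.0 kcal/mol, 27%; 209 steps of the kind a four-electron ring opening of a 2H-oxete: -27.6 kcal/mol, 48%; 54 steps of the kind an ester pyrolysis (syn elimination of an acid from a carboxylic or carbonic ester): +9.6 kcal/mol, 53%. Eight of ten or more of the steps of this step's class keep within 7 points of its median; allow for as much on a next step of the class. For steps of this kind the more reliable ωB97M-V/def2-TZVP puts the reaction energy about 9 kcal/mol lower than B3LYP-D3(BJ)/def2-SVP does, which would make it about -46 kcal/mol for this step. At ωB97M-V/def2-TZVP the median reaction energy for this step's class would be about -52 kcal/mol in place of -43.0 kcal/mol.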